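`C/[N+:6]([CH2-:7])=[CH:4]/C#N.O=[N+]([O-])[CH:3]=[CH2:2]`

Question: how does the group on C3 of the alkene shape the barrier when one ylide closes a pyrrolidine ring with four different alkenes?

Start with what the drawn structures show. The ylide `C/[N+:6]([CH2-:7])=[CH:4]/C#N` is common to every member. Its reacting carbons are C7, a methylene end drawn with a negative formal charge, and C4, which carries the cyano group. Between them sits N6, drawn with a positive formal charge and bearing a methyl group. The alkene has an unsubstituted end, C2, and a substituted end, C3. In every member C4-C3 forms and C7-C2 forms, so the carbon with the cyano group ends up bonded to the carbon with the variable group. The product is a five-membered ring of one nitrogen and four carbons, as in `C/[N+:6]([CH2-:7])=[CH:4]/C#N.O=[N+]([O-])[CH:3]=[CH2:2]>>C[N:6]1[CH2:7][CH2:2][C@@H:3]([N+](=O)[O-])[C@H:4]1C#N`. In that ring C3-C2 drops to a single bond, and so does C4-N6.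

What varies is the group on C3 alone. It sits directly on one of the reacting atoms and, in the product, next to the cyano-bearing C4. The alkenes are `[CH2:2]=[CH:3][N+](=O)[O-]`, `[CH2:2]=[CH:3]C(F)(F)F`, `[CH2:2]=[CH:3]C(C)(C)C` and `[CH2:2]=[CH:3]C`. As drawn they fall into two pairs. The nitro and trifluoromethyl groups attach C3 to an atom loaded with oxygen or fluorine. The methyl and tert-butyl groups attach C3 to a saturated carbon that carries only hydrogens or further methyl groups.

From the structures alone, a forecaster reasoned that the ylide would act as a nucleophile at C7 and should react most readily with an alkene that accepts electrons. It reasoned that the nitro group would pull down the acceptor level of the alkene most strongly and should take up negative charge building at C3, so that this member was expected to have the lowest barrier. The trifluoromethyl group was thought to be a weaker acceptor working by induction only, and it was expected to come second. The forecaster judged the methyl group a mild donor that would put its member third. The tert-butyl group was expected to donate about as much, but its three methyl groups should get in the way of C4 with its cyano group and of the methyl group on N6, so its barrier was expected to be the highest.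

Now the energies need a convention: energies are given in electronic energy at ωB97M-V/def2-TZVP//B3LYP-D3(BJ)/def2-SVP in the gas phase, unless something else is named, and a barrier is counted from the separated molecules. Each member's transition state is the exo one; the endo paths are not compared here. On the ranking of the four barriers, the blind forecast that the barriers would rise in the order the nitro member, the trifluoromethyl member, the methyl member and the tert-butyl member holds: in rising order of the barrier in electronic energy above the separated molecules at ωB97M-V/def2-TZVP//B3LYP-D3(BJ)/def2-SVP in the gas phase: the nitro member, -0.9 kcal/mol; the trifluoromethyl member, 2.2 kcal/mol; the methyl member, 3.4 kcal/mol; the tert-butyl member, 5.9 kcal/mol. Across the members the calculation leaves a range of 6.8 kcal/mol between the lowest and the highest value of the barrier in electronic energy above the separated molecules at ωB97M-V/def2-TZVP//B3LYP-D3(BJ)/def2-SVP in the gas phase in the series.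

Which other quantity changes from member to member? Take the reaction energy as the opening candidate; the four values stand in rising order of the reaction energy in electronic energy between the separate, relaxed molecules of the two sides at ωB97M-V/def2-TZVP//B3LYP-D3(BJ)/def2-SVP in the gas phase: the nitro member, -63.2 kcal/mol, and the trifluoromethyl member, -62.8 kcal/mol, and the methyl member, -62.6 kcal/mol, and the tert-butyl member, -62.5 kcal/mol, about the same.

Next comes the position of the saddle point along the bond changes, for which by bond order is meant the Wiberg bond order in the IAO basis, at B3LYP-D3(BJ)/def2-SVP. The transition state is early in all four members. For the bond at the substituted carbon the members stand in rising order of the share of its change in bond order that C4-C3 has made at the transition state: the nitro member, 10%; the methyl member, 22%, and the trifluoromethyl member, 22%, and the tert-butyl member, 23%, about the same. For the bond at the methylene end they stand in rising order of the share of its change in bond order that C7-C2 has made at the transition state: the nitro member, 21%; the trifluoromethyl member, 30%, and the methyl member, 31%, and the tert-butyl member, 34%, about the same.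

The remaining quantity is how evenly the bonds change, and here the computed values run in rising order of the synchronicity at the transition state: the nitro member, 0.65; the methyl member, 0.82, and the tert-butyl member, 0.82, and the trifluoromethyl member, 0.84, about the same.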